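`C[CH:3]=[N+:8]=[N-:2].COC[C:7]#[N:5]>>COC[C:7]1=[N:5][N:2]=[N:8][C@H:3]1C`

`C[CH:3]=[N+:8]=[N-:2].CCC[C:7]#[N:5]>>CCC[C:7]1=[N:5][N:2]=[N:8][C@@H:3]1C`

The two reactions drawn here belong to one class: read from left to right, each is a 1,3-dipolar cycloaddition of a diazo compound to a cyano group.

In both the methoxymethyl member and the propyl member, the diazo partner is the same molecule: C3 carries a methyl group and a hydrogen and is double-bonded to N8, which bears the positive formal charge and is double-bonded in turn to N2, which bears the negative one. The other partner has C7 triple-bonded to N5. Two bonds form, C3-C7 and N2-N5. C3-N8 drops to a single bond, and C7-N5 drops to a double bond; no atom leaves either molecule. The one group that is changed stands directly on C7, an atom that gains a bond: a methoxymethyl group in the methoxymethyl member, a propyl group in the propyl member. Each product is a neutral five-membered ring of C3, C7, N5, N2 and N8, with the methyl group on C3 and the varied group on C7.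

The kind of energy and the medium stay the same throughout: electronic energy, in the gas phase; no structure is optimised anew for either level: the geometries are those of B3LYP-D3(BJ)/def2-SVP; at 1.0 kcal/mol or less a gap counts as too close to call; either member's barrier starts from the separated molecules. At M06-2X/def2-TZVP, the methoxymethyl member has a barrier of 17.0 kcal/mol and the propyl member one of 22.9 kcal/mol; between the two lies a gap of 5.9 kcal/mol, the methoxymethyl member being the lower. At ωB97M-V/def2-TZVP the calculation gives 15.4 kcal/mol for the methoxymethyl member and 20.8 kcal/mol for the propyl member; the gap is 5.4 kcal/mol, and the lower barrier is the methoxymethyl member's. The change from M06-2X/def2-TZVP to ωB97M-V/def2-TZVP moves the methoxymethyl member's barrier by -1.6 kcal/mol and the propyl member's by -2.1 kcal/mol; taken as the propyl member's barrier less the methoxymethyl member's, the gap is +5.9 kcal/mol at M06-2X/def2-TZVP and +5.4 kcal/mol at ωB97M-V/def2-TZVP, a move of 0.5 kcal/mol. Among 47 counted pairs that 39 reactions of the class form, 1.3 kcal/mol is the median size of a barrier's move and 0.4 kcal/mol that of a gap's; eight of ten gaps move by 1.2 kcal/mol or less; counted over the 37 pairs whose gap is called at M06-2X/def2-TZVP: the same order at ωB97M-V/def2-TZVP in 35, the other order in none, too close to call in 2; the count takes in this pair too. With a further pair of the class in view, take the gap at M06-2X/def2-TZVP as the estimate of the gap at ωB97M-V/def2-TZVP, usually to within 1.2 kcal/mol; against a gap's 0.4 kcal/mol, a barrier's own median move is 1.3 kcal/mol: twice as much or more; the 1.2 kcal/mol comes from the spread of the gaps' moves and says nothing of the error of either level. Here the gap moves by 0.5 kcal/mol, which is within the allowance of 1.2 kcal/mol; the methoxymethyl member has the lower barrier at M06-2X/def2-TZVP and at ωB97M-V/def2-TZVP alike: the order holds.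

How often such an estimate holds was counted on some computed cases of the class; for further cases it may hold less often.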